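How high is the barrier between these two molecules and their single five-membered ring? I start from the drawing: `Cl[C:2]#[N+:3][O-:8].c1csc([CH:7]=[O:1])c1>>Cl[C:2]1=[N:3][O:8][C@@H:7](c2cccs2)[O:1]1`.

The step drawn here, read from left to right, is a 1,3-dipolar cycloaddition of a nitrile oxide to a carbonyl group.

Partner A is `[O-:8][N+:3]#[C:2]Cl`, which bears C2, N3 and O8, and partner B is `[O:1]=[CH:7]c1cccs1`, which bears O1 and C7.

I read the bonds now. Two bonds form, C2-O1 and O8-C7. C2-N3 is triple on the left and double on the right. O1-C7 drops to a single bond. C2 carries the chlorine. C7 carries the thiophene ring and a hydrogen. The new ring runs through C2, N3, O8, C7 and O1, so each end of partner A meets one end of the carbonyl group.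

That leaves me with open questions. In how many stages does the path run? How long are the new bonds at the saddle point, and how far have they come? Which partner gives electrons? What does the bending cost?

I take them in turn. The path runs in one stage. The optimised structure has 1.93 Å for C2-O1 and 2.25 Å for O8-C7 at the transition state.

I want bond orders too. Charges are IAO charges and bond orders are Wiberg bond orders in the IAO basis, at B3LYP-D3(BJ)/def2-SVP. The new contacts stand at a bond order of 0.33 for C2-O1 at the transition state and a bond order of 0.24 for O8-C7. The old framework stands at a bond order of 2.05 for C2-N3, a bond order of 1.52 for O1-C7 and a bond order of 1.34 for O8-N3.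

How far along is that? The two forming bonds have made 28% of their change in bond order on average. I can place the saddle point now: this is an early transition state. How evenly do the two new bonds share the work? The structure has a synchronicity of 0.89 at the transition state.

Now the electrons. At the saddle point I find a net charge of 0.01 e on partner A at the transition state and a net charge of -0.01 e on partner B at the transition state. For the frontier orbitals, the gap from the HOMO of partner A to the LUMO of partner B at B3LYP-D3(BJ)/def2-SVP, 5.1 eV, is smaller than the gap from the HOMO of partner B to the LUMO of partner A at B3LYP-D3(BJ)/def2-SVP, 6.3 eV.

Next I turn to energies. For these, here the level is M06-2X/def2-TZVP//B3LYP-D3(BJ)/def2-SVP in the gas phase, energies are told in free energy (low modes after Grimme, 1 atm) and a barrier is measured from the complex of the two partners, save where something else is named. The bill opens with 20.2 kcal/mol of electronic energy to distort partner A into its transition-state shape at B3LYP-D3(BJ)/def2-SVP in the gas phase. Next comes 4.0 kcal/mol of electronic energy to distort partner B into its transition-state shape at B3LYP-D3(BJ)/def2-SVP in the gas phase. Against these stands an electronic interaction energy of -15.8 kcal/mol between the two distorted partners at the transition state at B3LYP-D3(BJ)/def2-SVP in the gas phase.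

Back to my opening question. The calculation gives a 20.2 kcal/mol barrier in free energy (low modes after Grimme, 1 atm) above the complex of the two partners at M06-2X/def2-TZVP//B3LYP-D3(BJ)/def2-SVP in the gas phase. Where does the step end? The path closes with a -31.3 kcal/mol reaction energy in free energy (low modes after Grimme, 1 atm) between the minima at the two ends of the path at M06-2X/def2-TZVP//B3LYP-D3(BJ)/def2-SVP in the gas phase.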